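Which groups sit at the reacting atoms? In the alkyne `C[C:2]#[CH:1]`, C2 bears a methyl group and C1, the chain end, bears one hydrogen. In the sulfenic acid `Clc1cccc([S:4][OH:9])c1`, S4 bears O9 and a meta-chlorophenyl ring, and O9 bears H9. The product as drawn is `C/[CH:2]=[CH:1]/[S@:4](c1cccc(Cl)c1)=[O:9]`.

What kind of step joins them? The step drawn here, read from left to right, is a syn addition of a sulfenic acid to an alkyne over five centres, giving the vinyl sulfoxide.

Which bonds change? C1-S4 forms, joining the terminal alkyne carbon to sulfur. H9 passes from O9 to C2: O9-H9 breaks and C2-H9 forms. C2-C1, a triple bond in the alkyne, is drawn as a double bond in the product. The sulfur-oxygen bond, single in the acid, is drawn double in the product.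

What stands at each atom in the product? C1 carries S4 and its own hydrogen, and C2 carries the methyl group and the former H9. Across the double bond, S4 and H9 are drawn on the same side, and S4 and the methyl group on opposite sides. S4 bears C1, the aryl ring and O9, and is drawn as a stereocentre.

Barriers are heights above the separated molecules; the level is B3LYP-D3(BJ)/def2-SVP throughout, and the kind of energy is electronic; the structures are the gas-phase ones throughout, and a solvent model is laid on them in single-point calculations. For this step a barrier of 11.6 kcal/mol in the gas phase stands beside one of 13.6 kcal/mol in a conductor-like polarizable continuum model of toluene: a change of +2.0 kcal/mol. Among the steps counted for the class, 338 in all, the same change of medium shifts the barrier by +1.8 kcal/mol in the median, and by +1.4 kcal/mol to +2.1 kcal/mol in eight of ten; this step belongs to those counted and lies within that span. When a further step of the class is taken up, its barrier in the gas phase plus 1.8 kcal/mol stands for the one in the conductor-like model of toluene; the margin on that is 0.4 kcal/mol, the span's greatest distance from the median; such a margin leaves the continuum model's own error aside. For the step at hand, 11.6 kcal/mol plus 1.8 kcal/mol gives 13.4 kcal/mol; in the conductor-like model of toluene the calculation finds 13.6 kcal/mol, so that 0.2 kcal/mol lies between the two, inside the margin; with nothing added the gap would be 2.0 kcal/mol.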